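Between the labelled atoms of `C[C:3](C)=[C:6](N)/[C:2](N)=[CH:4]/C>>C[C:3]1(C)[C:6](N)=[C:2](N)[CH:4]1C`, the bond to be made is C3-C4, and the bonds to be reordered are C6-C3, C6-C2 and C2-C4. The class of this step gathers steps that start from one molecule, drawn from a public data set and recomputed alike, in each of which, as here, a carbon-carbon bond forms, a carbon-carbon single bond becomes a double bond and two carbon-carbon double bonds become single bonds. The sorting looks at the changing bonds and at which of them share an atom, at nothing beyond in the molecule; the members hold up to 10 non-hydrogen atoms. The reactant `C/[CH:4]=[C:2](\N)[C:6](N)=[C:3](C)C` is an open-chain conjugated diene with nine non-hydrogen atoms, seven carbons and two nitrogens. Its backbone runs from C3 through C6 and C2 to C4, with double bonds at C6-C3 and C2-C4 and a single bond at C6-C2 between them. C3, one end of the diene, carries two methyl groups and no hydrogen. C4, the other end, carries one methyl group and one hydrogen. The inner atoms C6 and C2 each carry an amino group. In the step the two ends join: C3-C4 forms, C6-C3 drops to a single bond, C2-C4 drops to a single bond, and C6-C2 rises to a double bond. At the saddle point the reacting atoms form a ring of four atoms. The product `C[CH:4]1[C:2](N)=[C:6](N)[C:3]1(C)C` is a cyclobutene, whose new ring double bond C6-C2 bears both amino groups, one on each carbon. C3 is now a saturated ring carbon with its two methyl groups, and C4 a saturated ring carbon with four different substituents. Gas phase, electronic energies, barriers from the minimum at the reactant end of the path; the geometries come from B3LYP-D3(BJ)/def2-SVP. -0.7 kcal/mol: by so much this step's barrier moves from B3LYP/def2-SVP, 37.5 kcal/mol, to B3LYP-D3(BJ)/def2-SVP, 36.8 kcal/mol. That move has a median of -0.5 kcal/mol in its class (388 steps computed alike) and runs from -1.2 kcal/mol to +0.1 kcal/mol in eight of ten: this step lies inside that span. The class's median move is small, -0.5 kcal/mol, so it is the allowance that counts; take the barrier at B3LYP/def2-SVP of a next step computed alike and add the median of its class; the barrier at B3LYP-D3(BJ)/def2-SVP should lie within 0.7 kcal/mol of that: in the class itself that held for eight of ten or more of the steps. This step's own barriers, 37.5 kcal/mol at B3LYP/def2-SVP and 36.8 kcal/mol at B3LYP-D3(BJ)/def2-SVP, differ by 0.7 kcal/mol; adding the median gives 37.0 kcal/mol and leaves 0.2 kcal/mol: within the allowance. This step belongs to the 388 steps counted.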